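`C/[N:4]=[C:6](\O)[C:3](C)(C)[C:9]#N`

A: Start with the bonds. N4-C9 forms and C3-C9 breaks: the cyano group leaves the quaternary carbon C3 and ends on the nitrogen N4. C3-C6 rises to a double bond, and C6-N4 drops to a single bond. The whole step is `C/[N:4]=[C:6](\O)[C:3](C)(C)[C:9]#N>>C[N:4]([C:9]#N)[C:6](O)=[C:3](C)C`.

B: So the reactant is `C/N=C(\O)C(C)(C)C#N` and the product is `CC(C)=C(O)N(C)C#N`. What holds the cyano carbon while it travels?

A: C3 and N4 are both bonded to C6, so C9 passes across that one atom. At the saddle point the reacting atoms N4, C6, C3 and C9 form a ring of four atoms.

B: Where do the geometries come from?

A: The saddle point and the minima on both sides were optimised at B3LYP-D3(BJ)/def2-SVP in the gas phase. The other levels are single points on those structures.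

B: Then two things are open. How high is the barrier? And how much does the number depend on the level that is named with it?

A: The convention comes before any energy: what follows is electronic energy at B3LYP-D3(BJ)/def2-SVP in the gas phase wherever nothing else is named, with each barrier counted from the minimum at the reactant end of the path.

B: What does the dispersion term do to the barrier?

A: For that term, at B3LYP-D3(BJ)/def2-SVP, in electronic energy, the D3(BJ) dispersion term moves the barrier, counted from the minimum at the reactant end of the path, by 0.2 kcal/mol, which counts as about the same.

B: What happens at the two remaining levels?

A: On the same structures, in electronic energy in the gas phase, the change from B3LYP-D3(BJ)/def2-SVP to M06-2X/def2-TZVP//B3LYP-D3(BJ)/def2-SVP raises the barrier, counted from the minimum at the reactant end of the path, by 5.3 kcal/mol.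

B: And the other one?

A: There, in electronic energy in the gas phase, the change from B3LYP-D3(BJ)/def2-SVP to ωB97M-V/def2-TZVP//B3LYP-D3(BJ)/def2-SVP raises the barrier, counted from the minimum at the reactant end of the path, by 5.1 kcal/mol.

B: Now the barriers themselves, in the same order of levels.

A: For the cyano shift, with the saddle point and the minima on both sides kept as optimised at B3LYP-D3(BJ)/def2-SVP, the barrier in electronic energy above the minimum at the reactant end of the path in the gas phase comes to 63.1 kcal/mol at B3LYP-D3(BJ)/def2-SVP, 62.9 kcal/mol at B3LYP/def2-SVP, 68.4 kcal/mol at M06-2X/def2-TZVP and 68.3 kcal/mol at ωB97M-V/def2-TZVP.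

B: What about the two ends of the path? The product keeps the hydroxyl group on C6 and carries the cyano group on N4.

A: The optimisation level yields a reaction energy in electronic energy between the minima at the two ends of the path at B3LYP-D3(BJ)/def2-SVP in the gas phase that comes to 11.4 kcal/mol. With the dispersion term left out, the calculation has a reaction energy in electronic energy between the minima at the two ends of the path at B3LYP/def2-SVP//B3LYP-D3(BJ)/def2-SVP in the gas phase that comes to 11.4 kcal/mol.

B: And the two remaining levels?

A: The first of them returns a reaction energy in electronic energy between the minima at the two ends of the path at M06-2X/def2-TZVP//B3LYP-D3(BJ)/def2-SVP in the gas phase that comes to 13.2 kcal/mol. For the other, the single points come out with a reaction energy in electronic energy between the minima at the two ends of the path at ωB97M-V/def2-TZVP//B3LYP-D3(BJ)/def2-SVP in the gas phase that comes to 15.3 kcal/mol.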